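What has to be made and broken, atom by atom, when these two molecules react: `COC(OC)[C:10](=[C:9]=[O:8])[C:5](C)=[O:3].FC(F)(F)[CH:6]=[O:7]>>COC(OC)[C:10]1=[C:5](C)[O:3][C@@H:6](C(F)(F)F)[O:7][C:9]1=[O:8]`?

Two bonds have to be made, O3-C6 and C9-O7, and no pair of bonded atoms comes apart. The step drawn here, read from left to right, is a [4+2] cycloaddition of an alpha-oxoketene with a carbonyl compound to a 1,3-dioxin-4-one. One reactant, `COC(OC)[C:10](=[C:9]=[O:8])[C:5](C)=[O:3]`, is the alpha-oxoketene. Its C10 is double-bonded to the ketene carbon C9, which in turn is double-bonded to O8. C10 also carries a dimethoxymethyl group and an acetyl group, whose carbonyl carbon is C5 and whose oxygen is O3. The other reactant, `[O:7]=[CH:6]C(F)(F)F`, is trifluoroacetaldehyde: C6 is its carbonyl carbon, O7 is its oxygen, and C6 bears one hydrogen and the trifluoromethyl group.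

The right side is one molecule, `COC(OC)[C:10]1=[C:5](C)[O:3][C@@H:6](C(F)(F)F)[O:7][C:9]1=[O:8]`. It holds a six-membered ring with two ring oxygens. The ring members run C10, C5, O3, C6, O7, C9. C6-O7 drops to a single bond, O3-C5 drops to a single bond, and C10-C9 drops to a single bond. C5-C10 rises to a double bond, and C5 bears the methyl group of the former acetyl group. C6 now stands between O3 and O7, with its hydrogen and its trifluoromethyl group, and it is a stereocentre, drawn with one configuration. C9 stands between O7 and C10 and carries O8 as a carbonyl oxygen.

The energies are electronic, in the gas phase; a reaction energy is the difference between the separate, relaxed molecules of the two sides; only the level of the energy changes: the geometries are those of B3LYP-D3(BJ)/def2-SVP. This step's reaction energy is -36.7 kcal/mol at M06-2X/def2-TZVP and -34.5 kcal/mol at ωB97M-V/def2-TZVP; that is a shift of +2.2 kcal/mol. In this class, with 473 steps counted, the shift has a median of +1.9 kcal/mol, eight of ten from +1.2 kcal/mol to +2.5 kcal/mol; among those counted, this step lies inside that span. On a further step of the class, add 1.9 kcal/mol to its reaction energy at M06-2X/def2-TZVP to estimate the one at ωB97M-V/def2-TZVP, with a margin of 0.7 kcal/mol (how far the span above reaches from its median); it is the shift's spread that the margin measures: how near either level comes to the true value is another matter. For this step the rule yields -36.7 kcal/mol plus 1.9 kcal/mol, that is -34.8 kcal/mol, where ωB97M-V/def2-TZVP gives -34.5 kcal/mol; the difference, 0.3 kcal/mol, is inside the margin.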